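In `N#Cc1ccc([C@H:2]([CH:3]=[CH2:9])[O:8][C:7]#[N:4])cc1>>N#Cc1ccc(/[CH:2]=[CH:3]\[CH2:9][N:4]=[C:7]=[O:8])cc1`, N4-C9 forms and O8-C2 breaks. Those two are the only bonds made or broken outright; every other change is a change of order between atoms that stay joined. On the left, C2 is a stereocentre that carries one hydrogen, the aryl ring, the vinyl group made of C3 and C9, and the oxygen O8. O8 is joined in turn to C7, and C7 is triply bonded to the terminal nitrogen N4, so the reactant is an allylic cyanate. Read as a chain, the six atoms run C9, C3, C2, O8, C7, N4, and the two ends of that chain are the atoms that have to meet. At the saddle point these reacting atoms form a ring of six atoms. On the right, O8 has lost its bond to C2 and N4 has a new bond to C9, so the group is joined to the carbon chain through nitrogen and has become an isocyanate.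

Four bonds change order as drawn. C7-O8 rises to a double bond and N4-C7 drops to a double bond, which leaves C7 with two double bonds in the product. C3-C9 drops to a single bond and C2-C3 rises to a double bond, so the alkene now stands one carbon along the chain. C2 is no longer a stereocentre in the product: it is an alkene carbon, still bearing its hydrogen and the aryl ring, and the alkene is drawn with Z geometry. C9 starts as the terminal methylene of the vinyl group and ends as a saturated methylene on N4. The cyano group on the ring, para to C2, is drawn the same on both sides and carries no label. Neither structure has a formal charge, and reactant and product are isomers.

Energies are electronic, at B3LYP-D3(BJ)/def2-SVP; the barrier is counted from the minimum at the reactant end of the path; each number in a solvent rests on single points at the gas-phase geometries and is set against the gas phase; 0.5 kcal/mol or less counts as about the same. The calculation finds a barrier of 11.1 kcal/mol in the gas phase for this rearrangement. That saddle point joins the cyanate `[CH2:9]=[CH:3][C@H:2]([O:8][C:7]#[N:4])c1ccc(C#N)cc1` to the isocyanate `N#Cc1ccc(/[CH:2]=[CH:3]\[CH2:9][N:4]=[C:7]=[O:8])cc1`. With the conductor-like model, acetonitrile lowers the barrier by 1.7 kcal/mol; toluene lowers it by 0.9 kcal/mol. With SMD, acetonitrile lowers the barrier by 2.3 kcal/mol; toluene lowers it by 1.3 kcal/mol. The two continuum models part most for acetonitrile: SMD gives a barrier 0.6 kcal/mol lower than the conductor-like model. Charges are IAO charges. The labelled atoms are C2, C3 and C9 of the allyl unit and O8, C7 and N4 of the cyanate group; at them N4-C9 forms, O8-C2 breaks, C7-O8 rises to a double bond, C2-C3 rises to a double bond, N4-C7 drops to a double bond and C3-C9 drops to a single bond. The labelled atoms bear 0.12 e more charge, whatever its sign, at the transition state than at the reactant end of the path. Of every 100 steps computed alike whose labelled atoms bear over 0.10 e more charge, signs aside, at the transition state, acetonitrile in the conductor-like model lowers the barrier in 64, leaves it about the same in 20 and raises it in 16: this step is one of the 64 with the lower barrier; in SMD acetonitrile lowers this step's barrier.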